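`C[Se@@:5](=[O:1])[C:8]1([CH2:6]C#N)CCC1`

H6-O1 has to be made, and H6-C6 and C8-Se5 have to be broken, in `C[Se@@:5](=[O:1])[C:8]1([CH2:6]C#N)CCC1>>C[Se:5][OH:1].N#C[CH:6]=[C:8]1CCC1`. O1 is the oxygen on Se5, which also carries a methyl group; C8 is the ring carbon that holds Se5, and C6, the carbon bearing the cyano group, is bonded to C8 and carries H6. H6 passes from C6 to O1 while Se5 parts from C8. C6-C8 rises to a double bond, and Se5-O1 drops to a single bond. The four-membered carbon ring stays intact. The step drawn here, read from left to right, is a selenoxide syn elimination. At the saddle point the reacting atoms form a ring of five atoms. That saddle point and the minima on both sides were optimised at B3LYP-D3(BJ)/def2-SVP in the gas phase, and every other level in this discussion is a single point on those geometries.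

What stays open is numerical. How high is the barrier at each level? How far does the number differ from one level to the next? And what reaction energy does each level give? The setting, unless another is named: electronic energy, B3LYP-D3(BJ)/def2-SVP, the gas phase, with a barrier measured from the minimum at the reactant end of the path.

Three other levels stand beside the geometry's own, and their shifts come in turn. To start, going from B3LYP-D3(BJ)/def2-SVP to B3LYP/6-31G(d)//B3LYP-D3(BJ)/def2-SVP, in electronic energy in the gas phase, raises the barrier, counted from the minimum at the reactant end of the path, by 2.1 kcal/mol. Next, going from B3LYP-D3(BJ)/def2-SVP to ωB97X-D/def2-SVP//B3LYP-D3(BJ)/def2-SVP, in electronic energy in the gas phase, raises the barrier, counted from the minimum at the reactant end of the path, by 3.6 kcal/mol. A third level carries another functional and another basis set in its name, and going from B3LYP-D3(BJ)/def2-SVP to M06-2X/def2-TZVP//B3LYP-D3(BJ)/def2-SVP, in electronic energy in the gas phase, raises the barrier, counted from the minimum at the reactant end of the path, by 5.4 kcal/mol.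

Now the barriers themselves, in the same order, opened by the geometry's own level. The starting number is a 13.0 kcal/mol barrier above the minimum at the reactant end of the path, in electronic energy at B3LYP-D3(BJ)/def2-SVP in the gas phase. The calculation then gives a 15.1 kcal/mol barrier above the minimum at the reactant end of the path, in electronic energy at B3LYP/6-31G(d)//B3LYP-D3(BJ)/def2-SVP in the gas phase. Next comes a 16.6 kcal/mol barrier above the minimum at the reactant end of the path, in electronic energy at ωB97X-D/def2-SVP//B3LYP-D3(BJ)/def2-SVP in the gas phase. The third single point yields an 18.4 kcal/mol barrier above the minimum at the reactant end of the path, in electronic energy at M06-2X/def2-TZVP//B3LYP-D3(BJ)/def2-SVP in the gas phase.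

Now the reaction energies, again in that order. The step comes out with a reaction energy that comes to -9.8 kcal/mol between the minima at the two ends of the path, in electronic energy at B3LYP-D3(BJ)/def2-SVP in the gas phase. Beside it stands a reaction energy that comes to -10.0 kcal/mol between the minima at the two ends of the path, in electronic energy at B3LYP/6-31G(d)//B3LYP-D3(BJ)/def2-SVP in the gas phase. Then comes a reaction energy that comes to -8.3 kcal/mol between the minima at the two ends of the path, in electronic energy at ωB97X-D/def2-SVP//B3LYP-D3(BJ)/def2-SVP in the gas phase. The remaining value is a reaction energy that comes to -6.3 kcal/mol between the minima at the two ends of the path, in electronic energy at M06-2X/def2-TZVP//B3LYP-D3(BJ)/def2-SVP in the gas phase.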